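`Cc1ccc(C[S:3][O:8][CH2:5][C:7]#[CH:2])cc1`

The sulfur atom S3 carries a benzylic methylene group, the link to a benzene ring with a methyl group para to it, and has the oxygen O8 as its second neighbour. O8 is bonded in turn to the methylene carbon C5, and C5 to C7, the inner carbon of a terminal alkyne whose outer carbon C2 bears one hydrogen. The reacting atoms form an open chain that runs S3, O8, C5, C7, C2. Its one substituent other than hydrogen is the benzylic group on S3. The step as drawn is `Cc1ccc(C[S:3][O:8][CH2:5][C:7]#[CH:2])cc1>>Cc1ccc(C[S@:3]([CH:2]=[C:7]=[CH2:5])=[O:8])cc1`. As drawn, from left to right, this step is a [2,3]-sigmatropic rearrangement of a propargylic sulfenate to an allenyl sulfoxide. Neither molecule carries a formal charge as drawn. The six-membered benzene ring and its methyl group stand outside the bonds that change. The new bond is C2-S3, which joins the alkyne terminus to sulfur. The bond that is lost is C5-O8, which links the oxygen to the methylene carbon. Three other bonds change order: O8-S3 rises to a double bond, C7-C5 rises to a double bond, and the triple bond C2-C7 becomes a double bond. At the saddle point the reacting atoms form a ring of five atoms: S3, O8, C5, C7 and C2. New in the product are a sulfinyl group and an allene chain attached through C2. S3 now bears the oxygen O8, the benzylic group and C2, and the structure is drawn with a defined configuration at S3. C2 keeps its hydrogen, and C5 is the methylene end of the allene. Both barriers are electronic energies in the gas phase, counted from the reactant at its lowest located minimum, on geometries from B3LYP-D3(BJ)/def2-SVP. Between B3LYP-D3(BJ)/def2-SVP and ωB97M-V/def2-TZVP this step's barrier moves by +1.4 kcal/mol: from 21.3 kcal/mol to 22.7 kcal/mol. Its class, 65 steps computed alike, has a median of +1.4 kcal/mol for that change, with eight of ten from 0.0 kcal/mol to +2.8 kcal/mol: this step lies inside that span. The barrier at B3LYP-D3(BJ)/def2-SVP with the class's median added came within 1.4 kcal/mol of the barrier at ωB97M-V/def2-TZVP in eight of ten or more of these steps: allow for as much on a next step of the class. On this step itself 21.3 kcal/mol with the median added gives 22.7 kcal/mol, 0.0 kcal/mol from the 22.7 kcal/mol at ωB97M-V/def2-TZVP: within that allowance; without the median added the miss is 1.4 kcal/mol; this step is one of the 65 steps counted.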